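Student: How high is the barrier for this step, and how long are the two new bonds at the saddle point?

Tutor: Let us take it patiently and begin with the drawn structures: `c1cc(ccc1C(C)C)[C@@H]1C(C(c2ccc(cc2)C)=O)=C(O)C(N1C[CH:4]=[CH2:7])=O.Fc1ccc(cc1)[C:9]#[N+:2][O-:8]>>c1cc([C@H]2N(C(C(=C2C(=O)c2ccc(cc2)C)O)=O)C[C@H:4]2[CH2:7][C:9](c3ccc(F)cc3)=[N:2][O:8]2)ccc1C(C)C`. In the substrate, the ring nitrogen carries an allyl group, and C4 and C7 are its two alkene carbons, with C7 at the terminal position. The same ring also bears a hydroxyl group, a ketone on a methylphenyl ring and an isopropylphenyl group. In the fluorophenyl nitrile oxide, C9 is joined to the fluorophenyl ring and triple-bonded to N2, which carries a positive formal charge, while O8 carries a negative one. In the product, C7 is joined to C9 and C4 to O8, so a ring closes through C4, C7, C9, N2 and O8. The bonds C7-C9 and C4-O8 form, C7-C4 turns into a single bond, and C9-N2 turns into a double bond.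

The reaction is a cycloaddition of a nitrile oxide to a terminal alkene.

Before any calculation, we can follow someone reasoning from the drawings. The forecaster saw the structures, the bonds that change, the method and the questions, and no number. The forecaster judged the alkene unactivated. The forecaster thought the fluorine would hardly change the reactivity of the dipole. The forecaster reasoned that bending the linear dipole would cost energy. It expected the two new sigma bonds to be strongly favorable. The forecaster reasoned that the large substrate would hold its partner through contacts with its rings and polar groups. It expected part of that binding to be lost at the transition state. That loss should add to the barrier. The forecaster reasoned that C7-C9 should be ahead since it judged C7 unhindered and the orbital coefficient on C9 large. It expected C4-O8 to stay longer since it pictured C4 as substituted.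

Now to the calculation. The origin of geometries and energies is the neural network potential OrbMol v2. The potential stands in for ωB97M-V with def2-TZVPD. Geometries and energies both include a correction from a small network trained on related steps at the potential's target DFT level. Here, counting starts at the complex of both partners, with gas-phase electronic energy.

For this step the computation shows a barrier of 17.1 kcal/mol. The blind guess of 17.0 kcal/mol for the barrier was 0.1 kcal/mol too low. The two sides of the step differ by a reaction energy that comes to -49.5 kcal/mol between the path's two minima. The barrier counts from a single arrangement and conformer of the partners, and a lower one may exist.

Next we look inside the transition state, and one convention comes first: GFN2-xTB provided both the charges and the Wiberg bond orders. The two new bonds show a bond order of 0.25 for C7-C9 in the transition state and a bond order of 0.17 for C4-O8. The alkene and the nitrile oxide show a bond order of 1.70 for C7-C4, a bond order of 2.05 for C9-N2 and a bond order of 1.39 for N2-O8. Between the partners, the substrate has given up electron density at the saddle point, and the fluorophenyl nitrile oxide has taken up electron density at the transition state.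

Lengths remain, and the product gives us a yardstick, with C7-C9 at 1.51 Å at the product end of the path and C4-O8 measuring 1.45 Å at the product end.

The optimised transition state has a C7-C9 distance of 2.21 Å at the transition state. The guess of 2.24 Å for C7-C9 came out 0.03 Å too long. On the oxygen side, the saddle point shows C4-O8 measuring 2.29 Å at the transition state. The forecast of 2.42 Å for C4-O8 turned out 0.13 Å too long.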